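`CO[C@@H:5]1[C:1](=O)[CH:4]=[C:8]1C(C)=O`

A: C5 carries a methoxy group and one hydrogen, C8 carries an acetyl group, and C1 is a carbonyl carbon bonded to both C5 and C4.

B: What is the step as drawn?

A: Here it is: `CO[C@@H:5]1[C:1](=O)[CH:4]=[C:8]1C(C)=O>>CO/[CH:5]=[C:8](\C(C)=O)[CH:4]=[C:1]=O`.

B: Which bonds change?

A: C1-C5 breaks, C1-C4 rises to a double bond, C8-C5 rises to a double bond, and C4-C8 drops to a single bond.

B: And the class of the step?

A: The step drawn here, read from left to right, is an electrocyclic ring opening of a cyclobutenone to a vinylketene.

B: What would one expect for the climb from these structures alone?

A: The forecaster reasoned that stretching C1-C5 would be the main cost, with growing conjugation paying part of it back. It expected the oxygen lone pairs of the methoxy group to feed electron density into the stretching bond and ease the climb.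

B: And the acetyl group on C8?

A: The forecaster thought it would do little to the bond being broken. It expected the group to stabilize the product instead.

B: What about the balance between the two sides?

A: The forecaster reasoned that losing a carbon-carbon bond and making a ketene would cost roughly what the new conjugation repaid.

B: Before any figure, what is the convention?

A: Unless something else is named, an energy here is an electronic energy at ωB97M-V/def2-TZVP on geometries from B3LYP-D3(BJ)/def2-SVP in the gas phase, and a barrier is counted from the reactant at its lowest located minimum.

B: How high is the climb, then?

A: The calculation arrives at a barrier of 23.4 kcal/mol in electronic energy above the reactant at its lowest located minimum at ωB97M-V/def2-TZVP//B3LYP-D3(BJ)/def2-SVP in the gas phase. The blind forecast of 27.0 kcal/mol for the barrier in electronic energy above the reactant at its lowest located minimum at ωB97M-V/def2-TZVP//B3LYP-D3(BJ)/def2-SVP in the gas phase was 3.6 kcal/mol too high.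

B: Go on from the bare electronic energy, one kind at a time.

A: Next comes a barrier of 21.7 kcal/mol in electronic energy with zero-point energy above the reactant at its lowest located minimum at ωB97M-V/def2-TZVP//B3LYP-D3(BJ)/def2-SVP in the gas phase.

B: What is the enthalpy of activation?

A: It is the heat taken up at constant pressure in passing from the reactant to the transition state. Here that comes to a barrier of 21.8 kcal/mol in enthalpy above the reactant at its lowest located minimum at ωB97M-V/def2-TZVP//B3LYP-D3(BJ)/def2-SVP in the gas phase.

B: And free energy?

A: The harmonic treatment has a barrier of 21.4 kcal/mol in free energy (harmonic, 1 atm) above the reactant at its lowest located minimum at ωB97M-V/def2-TZVP//B3LYP-D3(BJ)/def2-SVP in the gas phase. With the other standard state, there stands a barrier of 21.4 kcal/mol in free energy (harmonic, 1 M) above the reactant at its lowest located minimum at ωB97M-V/def2-TZVP//B3LYP-D3(BJ)/def2-SVP in the gas phase.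

B: And the low modes?

A: Their own treatment brings a barrier of 21.5 kcal/mol in free energy (low modes after Grimme, 1 atm) above the reactant at its lowest located minimum at ωB97M-V/def2-TZVP//B3LYP-D3(BJ)/def2-SVP in the gas phase. The other standard state then brings a barrier of 21.5 kcal/mol in free energy (low modes after Grimme, 1 M) above the reactant at its lowest located minimum at ωB97M-V/def2-TZVP//B3LYP-D3(BJ)/def2-SVP in the gas phase.

B: Is there a second starting point for the count?

A: There is, and the calculation gives a barrier of 23.4 kcal/mol in electronic energy above the minimum at the reactant end of the path at ωB97M-V/def2-TZVP//B3LYP-D3(BJ)/def2-SVP in the gas phase.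

B: Where does the step lead?

A: The optimisation finds a reaction energy of -10.2 kcal/mol in electronic energy between the minima at the two ends of the path at B3LYP-D3(BJ)/def2-SVP in the gas phase. The path shows a reaction energy of -5.4 kcal/mol in electronic energy between the minima at the two ends of the path at ωB97M-V/def2-TZVP//B3LYP-D3(BJ)/def2-SVP in the gas phase. The step has a reaction energy of -5.3 kcal/mol in electronic energy between the separate, relaxed molecules of the two sides at ωB97M-V/def2-TZVP//B3LYP-D3(BJ)/def2-SVP in the gas phase. On the balance of the two sides, the blind forecast of -2.0 kcal/mol for the reaction energy in electronic energy between the separate, relaxed molecules of the two sides at ωB97M-V/def2-TZVP//B3LYP-D3(BJ)/def2-SVP in the gas phase was 3.3 kcal/mol too high.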